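In the diene `Cl[C:7]([CH:3]=[CH2:8])=[CH2:9]`, a chlorine atom sits on C7, an inner carbon of the chain. The neighbouring inner carbon, C3, bears one hydrogen. Each end of the chain, C9 and C8, is a methylene carbon with two hydrogens and no other substituent, so the chlorine-bearing carbon stands next to C9 and the hydrogen-bearing C3 stands next to C8. In the thiocarbonyl partner `c1ccc([C:5](c2ccccc2)=[S:6])cc1`, C5 carries two phenyl rings and is doubly bonded to the sulfur atom S6, which bears no other group. The reaction as drawn is `Cl[C:7]([CH:3]=[CH2:8])=[CH2:9].c1ccc([C:5](c2ccccc2)=[S:6])cc1>>Cl[C:7]1=[CH:3][CH2:8][S:6][C:5](c2ccccc2)(c2ccccc2)[CH2:9]1`. As drawn, from left to right, this step is a hetero-Diels-Alder reaction of a diene with a thiocarbonyl compound.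

Two bonds form. The new bond C9-C5 joins the methylene end beside the chlorine-bearing carbon to the thiocarbonyl carbon, and the new bond C8-S6 joins the other methylene end to sulfur. C9-C7, C3-C8 and C5-S6 each drop to a single bond, while C7-C3 rises to a double bond. The product `Cl[C:7]1=[CH:3][CH2:8][S:6][C:5](c2ccccc2)(c2ccccc2)[CH2:9]1` contains a new six-membered ring with one sulfur atom in it. Its one ring double bond carries the chlorine at C7, C5 is now a saturated carbon bearing both phenyl rings, and S6 has two single bonds, to C5 and C8.

Both barriers are electronic energies in the gas phase, counted from the separated molecules, on geometries from B3LYP-D3(BJ)/def2-SVP. From B3LYP-D3(BJ)/def2-SVP to ωB97M-V/def2-TZVP this step's barrier goes from 8.0 kcal/mol to 15.3 kcal/mol: by +7.3 kcal/mol. The median move among 148 steps of its class computed alike is +6.1 kcal/mol; between +3.9 kcal/mol and +7.2 kcal/mol fall eight of ten moves: this step lies over the upper end of that span. The ωB97M-V/def2-TZVP barrier of a next step computed alike is estimated from its B3LYP-D3(BJ)/def2-SVP barrier by adding the class's median, and 2.2 kcal/mol is the allowance: of the steps counted, eight of ten or more bear that out. By themselves this step's two barriers differ by 7.3 kcal/mol; the sum comes to 14.1 kcal/mol with the median, 1.2 kcal/mol away: within the allowance; the allowance is the greater distance from the median to an end of the span, so a step past the end nearer the median may still lie within it. This step is one of the 148 steps counted.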